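When I pick up a pair like this, I look at the frontier orbitals of the two molecules before anything else. Partner A is `[CH2-:7][N+:1]#[C:3]CC(C)C`, which bears N1, C3 and C7, and partner B is `COC(=O)[C:8]#[N:6]`, which bears N6 and C8. Partner A has the HOMO of partner A at -5.3 eV at B3LYP-D3(BJ)/def2-SVP and the LUMO of partner A at -0.1 eV at B3LYP-D3(BJ)/def2-SVP. Partner B has the HOMO of partner B at -8.9 eV at B3LYP-D3(BJ)/def2-SVP and the LUMO of partner B at -2.1 eV at B3LYP-D3(BJ)/def2-SVP. Two pairings of a filled orbital with an empty one are open here, and the gap from the HOMO of partner B to the LUMO of partner A at B3LYP-D3(BJ)/def2-SVP, 8.8 eV, is larger than the gap from the HOMO of partner A to the LUMO of partner B at B3LYP-D3(BJ)/def2-SVP, 3.2 eV.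

Now the reaction as drawn: `CC(C)C[C:3]#[N+:1][CH2-:7].COC(=O)[C:8]#[N:6]>>COC(=O)[C:8]1=[N:6][CH2:7][N:1]=[C:3]1CC(C)C`.

The step drawn here, read from left to right, is a 1,3-dipolar cycloaddition of a nitrile ylide to a cyano group.

Reading the labels, partner A has a chain of three atoms: C3, N1 and C7. C3 carries the isobutyl group and is triply bonded to N1, which bears the formal positive charge. C7 is the methylene end, with two hydrogens and the formal negative charge. In partner B, C8 carries the ester group and is triply bonded to N6. Two bonds form, C3-C8 and C7-N6, so a five-membered ring closes through C3, C8, N6, C7 and N1. As drawn, C8-N6 and C3-N1 are each triple on the left and double on the right. The ring in the product has the ester group on C8 and the isobutyl group on C3, with C7 as its only methylene.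

That leaves practical questions. Does the ring close in one go? How far have the new bonds come at the saddle point? Which partner hands over electrons on the way there? How high is the climb, and where does the step end?

By bond order is meant the Wiberg bond order in the IAO basis, by charge the IAO charge, at B3LYP-D3(BJ)/def2-SVP. The saddle point shows 2.23 Å for C3-C8 and 2.53 Å for C7-N6 at the transition state. In the product, the same pair stands at a C3-C8 distance of 1.50 Å at the product end of the path and a C7-N6 distance of 1.45 Å. In terms of bonding, the bond order of C3-C8 at the transition state, 0.25, is larger than that of C7-N6, 0.19. C3-C8 has made 24% of its change in bond order at the transition state, and C7-N6 has made 18% of its change in bond order. On average the two forming bonds stand at 21% of their change in bond order, with a synchronicity of 0.85 at the transition state. The bonds already present in the partners show a C8-N6 bond order of 2.60 at the transition state and a C7-N1 bond order of 1.53. This is an early transition state, and the path has a single stage.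

As for the electrons, partner A has given up 0.24 e of charge at the transition state, and partner B has taken up 0.24 e of charge at the transition state. For the nitrogen of the cyano group, the calculation has -0.19 e on N6 at the reactant end of the path and -0.28 e on N6 at the transition state.

Next comes the climb. The setting, unless another is named: enthalpy, ωB97M-V/def2-TZVP//B3LYP-D3(BJ)/def2-SVP, the gas phase, with a barrier measured from the complex of the two partners. The calculation gives a 6.9 kcal/mol barrier in enthalpy above the complex of the two partners at ωB97M-V/def2-TZVP//B3LYP-D3(BJ)/def2-SVP in the gas phase. What happens once a continuum surrounds the molecules? The barrier, counted from the separated molecules, moves by 0.5 kcal/mol on the way from the gas phase into the SMD (solvation model based on density) continuum model of acetonitrile, at B3LYP-D3(BJ)/def2-SVP, in electronic energy: the two values count as about the same. At the far end of the step stands a reaction energy that comes to -62.8 kcal/mol in enthalpy between the minima at the two ends of the path at ωB97M-V/def2-TZVP//B3LYP-D3(BJ)/def2-SVP in the gas phase.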